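The drawing to start from: `FC(F)(F)[C:9]([CH:3]=[CH2:8])=[CH2:5].CN(C)C(=O)C[CH:6]=[O:1]>>CN(C)C(=O)C[C@@H:6]1[CH2:5][C:9](C(F)(F)F)=[CH:3][CH2:8][O:1]1`. The forecaster thought at once that this was an unfavourable electronic pairing.

As drawn, from left to right, this step is a hetero-Diels-Alder reaction of a diene with a heterodienophile.

In the drawing, partner A is `[CH2:8]=[CH:3][C:9](=[CH2:5])C(F)(F)F`, which bears C3, C5, C8 and C9, and partner B is `CN(C)C(=O)C[CH:6]=[O:1]`, which bears O1 and C6. The trifluoromethyl group stands on C9. C6 carries a methylene that leads on to the dimethylamide group. C5 joins C6 and C8 joins O1, so two bonds form and a six-membered ring closes. C5-C9, C3-C8 and C6-O1 each drop to a single bond, and C9-C3 rises to a double bond.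

The forecaster reasoned that the trifluoromethyl group on C9 would drain electron density from the diene. It thought that the aldehyde carbonyl was electron-poor too, and it concluded that neither molecule was well set up to feed the other. The forecaster reasoned that a plain aldehyde and a diene would already carry a price in free energy because two molecules would lose entropy on meeting and a strong carbonyl pi bond would have to go. The drained diene should push that price up further. The amide carbonyl in the side chain was expected to give no help since it would not conjugate with the reacting carbonyl. The forecaster concluded with one figure for the barrier.

For the geometry, the forecaster reasoned that the carbon-carbon bond would form ahead of the carbon-oxygen bond. Carbon-carbon overlap should develop more readily, and the oxygen lone pairs should repel the incoming diene end. It expected one length for C5-C6 and a noticeably longer one for C8-O1. Both forming bonds should be partly made and short of product lengths, and the forecaster concluded that the transition state would be central.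

Now to the calculation: here the level is ωB97M-V/def2-TZVP//B3LYP-D3(BJ)/def2-SVP in the gas phase, energies are told in free energy (low modes after Grimme, 1 M) and a barrier is measured from the separated molecules, save where something else is named. The path computed for this step runs through the exo saddle point. From the two molecules to the ring, the path runs in one stage. Across the whole step the calculation has a -14.9 kcal/mol reaction energy in free energy (low modes after Grimme, 1 M) between the separate, relaxed molecules of the two sides at ωB97M-V/def2-TZVP//B3LYP-D3(BJ)/def2-SVP in the gas phase.

Next, the cost of reaching the saddle point. On the electronic side, the 25.8 kcal/mol of electronic energy to distort partner A, the 12.4 kcal/mol of electronic energy to distort partner B and the electronic interaction energy of -18.1 kcal/mol between them add up to the barrier of 20.1 kcal/mol in electronic energy above the separated molecules at B3LYP-D3(BJ)/def2-SVP in the gas phase. The climb in free energy comes out as a 40.3 kcal/mol barrier in free energy (low modes after Grimme, 1 M) above the separated molecules at ωB97M-V/def2-TZVP//B3LYP-D3(BJ)/def2-SVP in the gas phase. The blind forecast of 34.0 kcal/mol for the barrier in free energy (low modes after Grimme, 1 M) above the separated molecules at ωB97M-V/def2-TZVP//B3LYP-D3(BJ)/def2-SVP in the gas phase lies 6.3 kcal/mol under the calculated value.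

The saddle point carries a single imaginary frequency of 542i cm-1. Of the stretching of the two forming bonds in the imaginary mode, C5-C6 makes up 59%. Its optimised structure has C5-C6 measuring 2.07 Å at the transition state. The forecast of 2.05 Å for C5-C6 is 0.02 Å shorter than the calculated value and counts as a hit. Turning to the oxygen end, the same structure has C8-O1 measuring 2.03 Å. The forecast of 2.30 Å for C8-O1 is 0.27 Å longer than the calculated value. The finished ring has C5-C6 measuring 1.53 Å at the product end of the path and C8-O1 measuring 1.41 Å.

The lengths tell one part of the story, and bond orders tell another. On those, the charges are IAO charges and the bond orders are of Wiberg's kind, in the IAO basis, at B3LYP-D3(BJ)/def2-SVP. The new links show a bond order of 0.44 for C5-C6 at the transition state and a bond order of 0.36 for C8-O1. In partner A, the three bonds of the diene show a bond order of 1.38 for C9-C3, a bond order of 1.41 for C5-C9 and a bond order of 1.47 for C3-C8. The carbonyl of partner B stands at a bond order of 1.44 for C6-O1. Between the two molecules, partner A has given up 0.18 e of charge at the transition state, and partner B has taken up 0.18 e of charge at the transition state.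

How far has the step come at the saddle point? C5-C6 has made 45% of its change in bond order at the transition state, and C8-O1 has made 36% of its change in bond order. The two forming bonds have made 41% of their change in bond order on average, with a synchronicity of 0.89 at the transition state. The blind forecast that the transition state would be central holds: this is a central transition state.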